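We stand at the reactant end of the path, and the step as drawn is `C1CC[CH2:7][C@:8]([OH:2])([O-:4])[C:6](=[O:1])C1>>C1CC[CH2:7][C@@:6]([O-:1])([C:8]([OH:2])=[O:4])C1`. As drawn, from left to right, this step is a 1,2-shift of a carbon group in the hydroxide adduct of an aliphatic 1,2-diketone, the migration step of the benzilic acid rearrangement. The reactant holds a seven-membered ring and the product a six-membered ring.

Let us read the left side atom by atom. C8 carries the hydroxyl oxygen O2 and the oxide oxygen O4, which bears the negative charge. C8 is also bonded to two ring carbons: the methylene carbon C7 and the carbonyl carbon C6, whose oxygen is O1. C6 has one further ring carbon on its other side, and C7 has one on its other side too.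

Now the right side. C7 is bonded to C6, and C8 stands outside the ring as the carbon of a carboxylic acid group, with O2 still bearing its hydrogen. C6 now carries O1, which bears the negative charge. Two bonds differ as drawn: C8-C7 breaks and C7-C6 forms, so C7 passes from C8 to C6. C6 and C8 stay bonded to each other on both sides. On the drawn structures O4-C8 rises to a double bond and C6-O1 drops to a single bond.

To follow the atoms along the path we fix our conventions. What follows is electronic energy at B3LYP-D3(BJ)/ma-def2-SVP (with p functions on hydrogen) in a conductor-like polarizable continuum model of water wherever nothing else is named, with each barrier counted from the minimum at the reactant end of the path; the geometries were optimised in that medium too. Bond orders are Wiberg bond orders in the IAO basis.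

Take the pair C7-C6 and C8-C7: at 3% of the stretch of the path in which the bonds change the electronic energy at B3LYP-D3(BJ)/ma-def2-SVP (with p functions on hydrogen) in a conductor-like polarizable continuum model of water is 5.9 kcal/mol above the minimum at the reactant end of the path, with C7-C6 at 2.38 Å (bond order 0.04), C8-C7 at 1.64 Å (0.86).

The next atom to watch is C7, between C6 and C8. Where does the transition state lie? The transition state lies at 46% of the stretch of the path in which the bonds change. What distances does C7 keep to C6 and to C8 there? At 46% of the stretch of the path in which the bonds change the electronic energy at B3LYP-D3(BJ)/ma-def2-SVP (with p functions on hydrogen) in a conductor-like polarizable continuum model of water is 17.8 kcal/mol above the minimum at the reactant end of the path, with C7-C6 at 2.25 Å (bond order 0.28), C8-C7 at 2.09 Å (0.40). How far have those two bonds changed at that point? The two forming and breaking bonds have made 44% of their change in bond order at the transition state, on average: by that measure (under 40% early, over 60% late) it is central; where it lies on the way, in per cent of the stretch, is another measure. How high does the path stand there? The climb comes out as a barrier of 17.8 kcal/mol in electronic energy above the minimum at the reactant end of the path at B3LYP-D3(BJ)/ma-def2-SVP (with p functions on hydrogen) in a conductor-like polarizable continuum model of water. Beside it stands a barrier of 20.6 kcal/mol in electronic energy above the minimum at the reactant end of the path at ωB97M-V/def2-TZVP//B3LYP-D3(BJ)/ma-def2-SVP (with p functions on hydrogen) in a conductor-like polarizable continuum model of water.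

Along the path the bonds change in one stage. Then we read C7-C6 and C8-C7 once more in the calculation: at 96% of the stretch of the path in which the bonds change the electronic energy at B3LYP-D3(BJ)/ma-def2-SVP (with p functions on hydrogen) in a conductor-like polarizable continuum model of water is 0.5 kcal/mol above the minimum at the reactant end of the path, with C7-C6 at 1.65 Å (bond order 0.84), C8-C7 at 2.26 Å (0.05).

At 96% of that stretch the path is not yet at its end: the energy there lies 5.9 kcal/mol above the minimum at the product end of the path. For the whole step the calculation finds a reaction energy of -5.4 kcal/mol in electronic energy between the minima at the two ends of the path at B3LYP-D3(BJ)/ma-def2-SVP (with p functions on hydrogen) in a conductor-like polarizable continuum model of water.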